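The chloro member: `[CH3:5][OH:7].C[C@@H](Cl)[CH:4]=[O:6]>>[CH2:5]=[O:7].C[C@@H](Cl)[CH2:4][OH:6]`

The 3-furyl member: `[CH3:5][OH:7].C[C@H](c1ccoc1)[CH:4]=[O:6]>>[CH2:5]=[O:7].C[C@H](c1ccoc1)[CH2:4][OH:6]`

The pair shown is made of two reactions of a single class: from left to right as drawn, an uncatalysed transfer of two hydrogens from an alcohol to a carbonyl group each time.

In both reactions methanol stands on the left-hand side and formaldehyde on the right-hand side. The other molecule on the left is an aldehyde, with C4 double-bonded to O6 and singly bonded to a carbon that carries a methyl group, a hydrogen and the group that differs between the two members. The other molecule on the right is the alcohol with that carbon skeleton. The right-hand side has two bonds that the left-hand side lacks: H5-C4, which gives C4 a new hydrogen, and H7-O6, which makes O6 a hydroxyl oxygen. Two bonds of methanol are gone, H5-C5 and O7-H7. C5-O7 rises to a double bond, and C4-O6 drops to a single bond. The group that differs is a chlorine atom in the chloro member and a 3-furyl group in the 3-furyl member. The 3-furyl group is a five-membered ring of four carbons and one oxygen, attached through a ring carbon. On each side of each reaction, this group sits on the carbon next to C4, an atom whose own bonds stay as drawn.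

For both members the reaction energy is taken between the separate, relaxed molecules of the two sides, right-hand side less left-hand side; neither the kind of energy nor the medium changes: each number is an electronic reaction energy in the gas phase; lower means further towards the negative; at 1.0 kcal/mol or less apart, two reaction energies are too close to call; the same structures, those optimised at B3LYP-D3(BJ)/def2-SVP, are used at both levels.

The chloro member has a reaction energy of 1.4 kcal/mol at B3LYP/def2-SVP, the 3-furyl member one of 4.9 kcal/mol, so that the chloro member lies 3.5 kcal/mol lower.

For the reaction energy at B3LYP-D3(BJ)/def2-SVP the calculation returns 0.6 kcal/mol for the chloro member and 3.7 kcal/mol for the 3-furyl member; the two differ by 3.1 kcal/mol, with the chloro member the lower.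

The 3-furyl member's reaction energy less the chloro member's equals the energy of an exchange on paper, in which the 3-furyl member's reaction runs forwards and the chloro member's backwards.

The chloro member's reaction energy shifts by -0.8 kcal/mol between B3LYP/def2-SVP and B3LYP-D3(BJ)/def2-SVP; the 3-furyl member's shifts by -1.2 kcal/mol; the difference between the two changes by 0.4 kcal/mol, from +3.5 kcal/mol to +3.1 kcal/mol.

For 249 pairs from 225 reactions of the class, 0.2 kcal/mol is the median size of a difference's change, 0.6 kcal/mol that of a reaction energy's shift; in eight pairs out of ten the change is 0.4 kcal/mol or less; a lower member can be named at B3LYP/def2-SVP in 162 pairs: at B3LYP-D3(BJ)/def2-SVP the same member is lower in 152, the other in none, and the call is too close in 10; this pair is part of that count.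

If the pair is a new one of this class, estimate the difference at B3LYP-D3(BJ)/def2-SVP by the one at B3LYP/def2-SVP; eight times out of ten the two lie within 0.4 kcal/mol; of the 162 ranked pairs the ranking survives in 152; for a single reaction energy the median shift is 0.6 kcal/mol, two times the difference's 0.2 kcal/mol or more; the counts compare one setting with the other and give no verdict on either level.

This pair's own difference changes by 0.4 kcal/mol between the two settings, within the rule's 0.4 kcal/mol; and the chloro member keeps the lower reaction energy from B3LYP/def2-SVP to B3LYP-D3(BJ)/def2-SVP.

How often such an estimate holds was counted on some computed cases of the class; for further cases it may hold less often.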